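Does it matter which group sits on sulfur when a hydrogen moves from sulfur to silicon?

Let me sharpen that: how far can a group that keeps all its own bonds reach into the moving of one hydrogen? Start from the drawings. The benzyl member reacts like this: `c1ccc(CCC[S@H+:4][SiH2-:9])cc1>>c1ccc(CCC[S:4][SiH3:9])cc1`. The 3-methoxyphenyl member reacts like this: `COc1cccc(CC[S@@H+:4][SiH2-:9])c1>>COc1cccc(CC[S:4][SiH3:9])c1`.

In each reactant, H4 sits on S4, and S4 is also bonded to Si9. Si9-H4 forms and S4-H4 breaks in the same step. The change lies in the group on S4. The benzyl member carries a chain of three methylene carbons ending in a phenyl ring. The 3-methoxyphenyl member carries a chain of two methylene carbons ending in a ring with a methoxy group meta to the chain. The varied group is therefore bonded directly to an atom that loses a bond.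

Three questions are open now. Does the barrier change? What do the transition states look like? Where does the step end?

Take the energy first. For all that follows, unless something else is named, barriers are counted from the reactant at its lowest located minimum and given in electronic energy, in the gas phase, at ωB97M-V/def2-TZVP//B3LYP-D3(BJ)/def2-SVP. In the calculation, going from the 3-methoxyphenyl member to the benzyl member lowers the barrier in electronic energy above the reactant at its lowest located minimum at ωB97M-V/def2-TZVP//B3LYP-D3(BJ)/def2-SVP in the gas phase by 1.3 kcal/mol, from 20.7 kcal/mol to 19.4 kcal/mol.

Now look at each transition state, and judge for yourself how the two compare. Throughout, the bond orders are of Wiberg's kind, in the IAO basis and the charges are IAO charges, at B3LYP-D3(BJ)/def2-SVP. The varied group stands on S4. The next bond to ask about is therefore S4-H4, with Si9-H4 as its partner in the transfer. How far has each come in the benzyl member? The optimised structure gives a clear answer: at the transition state of the benzyl member, Si9-H4 and S4-H4 are about equally far along. Turning to the other member, S4-H4 and Si9-H4 are about equally far along at the transition state of the 3-methoxyphenyl member.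

Now set the two transition states side by side: the two members are about the same in the mean share of their change in bond order that the two forming and breaking bonds have made, the charge on S4, the charge on H4 and the synchronicity, all at the transition state. What differs sits on the atom that receives the hydrogen. At that atom, the charge on Si9 at the transition state of the benzyl member, 0.16 e, is more negative than that at the transition state of the 3-methoxyphenyl member, 0.19 e.

And where does the step end? For the two products, the reaction energy in electronic energy between the reactant and the product, each at its lowest located minimum at ωB97M-V/def2-TZVP//B3LYP-D3(BJ)/def2-SVP in the gas phase for the 3-methoxyphenyl member, -44.8 kcal/mol, and that for the benzyl member, -44.3 kcal/mol, are about the same.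

Finally, compare the barriers from the geometry calculations: the barrier in electronic energy above the reactant at its lowest located minimum at B3LYP-D3(BJ)/def2-SVP in the gas phase for the 3-methoxyphenyl member, 16.1 kcal/mol, and that for the benzyl member, 15.4 kcal/mol, are about the same.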